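Could you walk me through this step and its barrier?

Start with the groups at the reacting atoms, as drawn in `C/[N:8]=[CH:3]/[CH-:9][N+:4]#[C:2]C1CCC1>>C[n:8]1[cH:3][cH:9][n:4][c:2]1C1CCC1`. The step drawn here, read from left to right, is a ring closure of a C-imidoyl nitrile ylide to an imidazole. A methyl group sits on N8, and a cyclobutyl group sits on C2. N8 is joined to C3 by a double bond, and C3, which bears one hydrogen, is joined to C9. C9 also bears one hydrogen and carries the formal negative charge. Its other neighbour is N4, which carries the formal positive charge and is tied to C2 by a triple bond. N8 and C2 stand at the two ends of this chain of five atoms, and the C2-N8 bond forms between them, closing a five-membered ring. In a Kekulé drawing of the product, C3-N8 drops to a single bond, C9-C3 rises to a double bond, and C2-N4 drops to a double bond. The new ring carries no formal charges; N8 now bears three single bonds, and C2 stands between the two ring nitrogens with its cyclobutyl group.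

Gas phase, electronic energies, barriers from the reactant at its lowest located minimum; the geometries come from B3LYP-D3(BJ)/def2-SVP. From B3LYP-D3(BJ)/def2-SVP to B3LYP-D3(BJ)/def2-TZVP this step's barrier goes from 2.1 kcal/mol to 2.2 kcal/mol: by +0.1 kcal/mol. Computed alike, 77 steps of its class show a median move of +0.3 kcal/mol; between -0.1 kcal/mol and +0.8 kcal/mol fall eight of ten moves: this step lies inside that span. At +0.3 kcal/mol the class's median move adds little, so the allowance matters most; on a next step computed alike the B3LYP-D3(BJ)/def2-SVP barrier and the class's median together estimate the barrier that B3LYP-D3(BJ)/def2-TZVP would give, allowance 0.5 kcal/mol: it held in eight of ten or more of these steps. If nothing is added, this step's barrier at B3LYP-D3(BJ)/def2-SVP is 0.1 kcal/mol off the one at B3LYP-D3(BJ)/def2-TZVP; adding the median gives 2.4 kcal/mol and leaves 0.2 kcal/mol: within the allowance; for this one step adding the median widens the miss. This step belongs to the 77 steps counted.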